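Student: What do a carbon shift and a hydrogen shift, each inside one molecule, look like side by side?

Tutor: Here are the two as drawn, the first reaction `N/[C:13](O)=[CH:5]\[C:7]#[N:2]>>N/[C:13](O)=[N:2]/[C:7]#[CH:5]` and the second reaction `c1c[cH:3][c:1]([C:8]#[CH:6])o1>>C1=C[CH2:3][C:1]([C:8]#[C-:6])=[O+]1`.

Begin with what goes into the first reaction. The reactant `N/[C:13](O)=[CH:5]\[C:7]#[N:2]` is an open chain. Its centre is C13, a carbon that bears an amino group and a hydroxyl group and is joined by a double bond to C5. C5 carries one hydrogen and the cyano group, which is C7 with its triple bond to N2. Counting the bonds to hydrogen off the drawing gives two on the amino nitrogen, one on the hydroxyl oxygen and one on C5, four altogether. Now the changes. C13-C5 breaks. C13-N2 forms. C13 leaves the carbon end of the three-atom unit C5, C7, N2 and arrives at its nitrogen end, and it takes the amino group and the hydroxyl group along. Within the unit the multiple bond is redrawn: C5-C7 is drawn single in the reactant and triple in the product, and C7-N2 is drawn triple in the reactant and single in the product. In the product `N/[C:13](O)=[N:2]/[C:7]#[CH:5]` C13 holds a double bond to N2, and C5, still with its one hydrogen, is the end of an alkyne. New at the end are an ethynyl group on nitrogen and a carbon-nitrogen double bond; gone are the cyano group and the carbon-carbon double bond. All four bonds to hydrogen stand in the product where they stood in the reactant. At the saddle point the reacting atoms C13, C5, C7 and N2 form a ring of four atoms.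

The level is ωB97M-V/def2-TZVP on geometries from B3LYP-D3(BJ)/def2-SVP in the gas phase throughout; each barrier is counted from the minimum at the reactant end of the path. A frequency calculation at B3LYP-D3(BJ)/def2-SVP gives the zero-point and thermal terms; the temperature is 298.15 K. For the first reaction, in kcal/mol: 98.3 in electronic energy, 96.0 with zero-point energy, 95.7 as an enthalpy, 96.6 as a free energy (harmonic, 1 atm), 96.6 as a free energy (low modes after Grimme, 1 M).

The second reaction starts from `c1c[cH:3][c:1]([C:8]#[CH:6])o1`, a furan with an ethynyl group. The ring of the molecule has five atoms, four carbons and one oxygen. C1 is a ring carbon next to the oxygen, and it bears the side chain: C8 is attached to C1, C6 is the outer carbon, and H6 sits on C6. C3 is the other ring neighbour of C1 and carries one hydrogen of its own. The bonds to hydrogen count up to three on ring carbons and one at the end of the side chain, four again. Two of the changes are a matter of H6 alone. C6-H6 breaks. C3-H6 forms. The hydrogen goes from the tip of the side chain to the ring. In the product `C1=C[CH2:3][C:1]([C:8]#[C-:6])=[O+]1` C3 carries two hydrogens, and C1-C3 is drawn single. C1 is now drawn with a double bond to the ring oxygen, which bears a formal positive charge. C6 has given up its hydrogen and bears a formal negative charge, and its triple bond to C8 is drawn on both sides of the arrow. At the saddle point the reacting atoms C3, C1, C8, C6 and H6 form a ring of five atoms.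

For the second reaction, in kcal/mol: 99.2 in electronic energy, 95.3 with zero-point energy, 94.9 as an enthalpy, 95.7 as a free energy (harmonic, 1 atm), 95.7 as a free energy (low modes after Grimme, 1 M). From 1 atm to 1 M neither free-energy barrier moves: in each reaction one species becomes one saddle point. Apart from the standard state, the last step moves the first reaction's barrier by 0.0 and the second's by 0.0 kcal/mol: the low modes' treatment after Grimme.

Now the two drawings side by side. They are alike in several things. In each, one bond forms and one breaks, and the moving atom travels from one end of an unsaturated chain of atoms to another place in the same molecule. Each reactant has four bonds to hydrogen, and each product is drawn with a carbon-carbon triple bond. They part in much else. One reactant is an open chain with two nitrogens and an oxygen, the other a ring compound with oxygen alone beside carbon and hydrogen. One moving atom is a carbon with two groups on it, the other a hydrogen. One product is drawn free of formal charges, the other with a positive and a negative one. Read off the two drawings, one or more of the bonds that form or break in the second reaction end at a hydrogen atom, in the first reaction none does; both start from one molecule and end as one.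

For the shift of C13 from carbon to nitrogen, -2.3 kcal/mol is the first reaction's zero-point step; the 2,894 reactions from one molecule with no hydrogen among the atoms whose bonds form or break, whose changing bonds close a ring of four, have a median of -1.9, with the first tenth at -3.3 and the last at -0.8 kcal/mol: it lies between the two tenths. Turning to the hop of H6 from C6 to C3, among the 830 reactions from one molecule, where a hydrogen goes from carbon to carbon, the zero-point step has a median of -3.7 and its first and last tenth at -5.2 and -2.7 kcal/mol: the second reaction's, -3.9 kcal/mol, lies between these two tenths. Setting the carbon shift beside the hydrogen shift, adding zero-point energy moves the second reaction's barrier by -3.9 and the first reaction's by -2.3 kcal/mol: the second reaction's step is the lower by 1.6 kcal/mol. For the bonds to hydrogen just counted, above 2,500 cm-1 the first reaction has four modes in the reactant and four at the saddle point, the second four and three; in both the first count equals the number of bonds to hydrogen atoms. In the calculation, the modes above 2,500 cm-1 move the first reaction's barrier by 0.0 and the second's by -5.1 kcal/mol: the second reaction's part is the lower by 5.1 kcal/mol; all other modes together move the first's by -2.3 and the second's by +1.2 kcal/mol. Looking beyond the two drawings, the zero-point step is the lower where a hydrogen is among the atoms whose bonds form or break, as in 79 of 100 pairs of this kind. The modes above 2,500 cm-1 are the stretches of the bonds to hydrogen; in the second reaction the one such bond that breaks has no stretch of that kind at the saddle point: it has become the motion over the barrier, which carries no zero-point energy: so the second reaction's barrier with zero-point energy falls. For the carbon shift and the hydrogen shift, in electronic energy and in free energy (low modes after Grimme, 1 M) alike the two barriers lie within 1.0 kcal/mol of each other.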